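`C/[N:6]=[N+:8](\C)[N-:3]C(=O)CC#N.C[C:1]#[CH:4]>>C[N:6]1[N:8](C)[N:3](C(=O)CC#N)[CH:4]=[C:1]1C`

`C/[N:6]=[N+:8](\C)[N-:3]C(=O)CC#N.FC(F)(F)[C:1]#[CH:4]>>C[N:6]1[N:8](C)[N:3](C(=O)CC#N)[CH:4]=[C:1]1C(F)(F)F`

Taken from left to right as drawn, the one reaction is a 1,3-dipolar cycloaddition of an azimine to an alkyne and so is the other.

One change separates the two drawings: the group on C1 of the alkyne, a methyl group in the methyl member and a trifluoromethyl group in the trifluoromethyl member. Note to self, left-hand side of each reaction: two separate molecules. One is the azimine, a chain of three nitrogens N6, N8 and N3, with a plus charge drawn on N8 and a minus charge on N3. N6 and N8 each carry a methyl group; N3 carries an acyl group, a carbonyl joined through a methylene to a cyano group. The other molecule is a terminal alkyne, C1 triply bonded to C4, with a hydrogen on C4. Right-hand side of each: one molecule, a five-membered ring running N6, N8, N3, C4, C1 and closing back on N6, with no formal charges left on its nitrogens. Bond bookkeeping, once for both members: N6-C1 forms and N3-C4 forms, the two new bonds. N6-N8 drops to a single bond and C1-C4 drops to a double bond. The changed group sits directly on C1, an atom whose bonds change, on both sides: on the left on an alkyne carbon, on the right on a ring carbon bonded to N6 and C4. In the trifluoromethyl member the three fluorines stand on the group's own carbon, next to C1.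

Two reaction energies within 1.0 kcal/mol of each other are too close to call; otherwise the more negative one is named as the lower; the same structures, those optimised in the gas phase, are used in both media; the level B3LYP-D3(BJ)/def2-SVP and electronic energy are common to the four reaction energies; for both members the reaction energy is taken between the separate, relaxed molecules of the two sides, right-hand side less left-hand side.

The reaction energies in the gas phase are -62.0 kcal/mol (the methyl member) and -67.7 kcal/mol (the trifluoromethyl member): a difference of 5.7 kcal/mol, and the trifluoromethyl member lies lower.

In a conductor-like polarizable continuum model of acetonitrile, -57.0 kcal/mol is computed as the reaction energy of the methyl member, -63.1 kcal/mol as that of the trifluoromethyl member; the difference comes to 6.1 kcal/mol, and the lower value belongs to the trifluoromethyl member.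

Subtracting the methyl member's reaction energy from the trifluoromethyl member's gives the energy of a formal exchange: the trifluoromethyl member's reaction forwards, the methyl member's backwards.

Putting the conductor-like model of acetonitrile in place of the gas phase shifts the methyl member's reaction energy by +5.0 kcal/mol and the trifluoromethyl member's by +4.6 kcal/mol: the difference goes from -5.7 kcal/mol to -6.1 kcal/mol, a change of 0.4 kcal/mol.

The count for this class covers 570 pairs built from 377 reactions: by size, reaction energies shift by 6.7 kcal/mol in the median and differences change by 1.4 kcal/mol; eight in ten differences change by no more than 3.1 kcal/mol; of 447 pairs with a lower member in the gas phase, that member is still the lower in the conductor-like model of acetonitrile in 399, the other one in 4, and the call is too close in 44; that count includes this pair.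

On a further pair from this class, the difference in the gas phase serves as the estimate in the conductor-like model of acetonitrile, to within 3.1 kcal/mol eight times out of ten; the lower member stays the lower in 399 of 447 pairs that can be ranked; one reaction energy alone shifts by 6.7 kcal/mol in the median, at least double the 1.4 kcal/mol of a difference; agreement between the two settings is counted; the accuracy of the continuum model is a separate matter.

Carried over unchanged, this pair's difference would be off by 0.4 kcal/mol, within the 3.1 kcal/mol allowed; and the trifluoromethyl member keeps the lower reaction energy from the gas phase to the conductor-like model of acetonitrile.

How often such an estimate holds was counted on some computed cases of the class; for further cases it may hold less often.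

On the same geometries the more reliable ωB97M-V/def2-TZVP gives gas-phase reaction energies of -60.8 kcal/mol for the methyl member and -65.6 kcal/mol for the trifluoromethyl member.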